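`CC(C)[C:5](C)=[C:7]=O.CC(C)[CH:3]=[O:2]>>CC(C)[C@@:5]1(C)[C:7](=O)[O:2][C@@H:3]1C(C)C`

`CC(C)[C:5](C)=[C:7]=O.C1CC1[CH:3]=[O:2]>>CC(C)[C@@:5]1(C)[C:7](=O)[O:2][C@@H:3]1C1CC1`

Taken from left to right as drawn, each of the two reactions is a [2+2] cycloaddition of a ketene with a carbonyl compound to a beta-lactone.

The single change between the two reactions is the group on C3: an isopropyl group in the isopropyl member, a cyclopropyl group in the cyclopropyl member. Two molecules stand on the left-hand side of each reaction. One is a ketene common to both members, in which C5 carries a methyl group and an isopropyl group and is double-bonded to C7, and C7 is double-bonded to its oxygen. The other is an aldehyde, in which C3 carries one hydrogen and the changed group and is double-bonded to O2. One molecule stands on the right-hand side: a beta-lactone with a four-membered ring. Its ring atoms are C3, C5, C7 and O2, in that order. Two bonds are new on the right-hand side: C5-C3 forms, and C7-O2 forms. The two double bonds between those atoms' partners are gone: C5-C7 drops to a single bond, and C3-O2 drops to a single bond. The changed group sits directly on C3, an atom whose bonds change, on each side of each reaction: on the aldehyde carbon at the left, and on a ring carbon bonded to O2 and C5 at the right.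

The four reaction energies are electronic energies, computed for the gas phase; the structures of reactants and products were optimised once, at B3LYP-D3(BJ)/def2-SVP, and both levels use them; two reaction energies within 1.0 kcal/mol of each other are too close to call; otherwise the more negative one is named as the lower; for both members the reaction energy is taken between the separate, relaxed molecules of the two sides, right-hand side less left-hand side.

Taken at B3LYP/def2-SVP, the reaction energy is -26.6 kcal/mol in the isopropyl member's case and -24.6 kcal/mol in the cyclopropyl member's: a difference of 2.0 kcal/mol, and the isopropyl member lies lower.

The reaction energies at B3LYP-D3(BJ)/def2-SVP are -35.0 kcal/mol (the isopropyl member) and -32.3 kcal/mol (the cyclopropyl member): the isopropyl member is lower in reaction energy by 2.7 kcal/mol.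

Run the cyclopropyl member's reaction forwards and the isopropyl member's backwards, on paper: the energy of that exchange is the cyclopropyl member's reaction energy less the isopropyl member's.

Putting B3LYP-D3(BJ)/def2-SVP in place of B3LYP/def2-SVP shifts the isopropyl member's reaction energy by -8.4 kcal/mol and the cyclopropyl member's by -7.7 kcal/mol; the difference was +2.0 kcal/mol and becomes +2.7 kcal/mol: a change of 0.7 kcal/mol.

In this class, where 461 pairs of 357 reactions are counted, the median shift of a reaction energy is 5.4 kcal/mol in size, the median change of a difference 0.9 kcal/mol; eight in ten differences change by 1.5 kcal/mol or less; ranking is possible at B3LYP/def2-SVP for 396 pairs: at B3LYP-D3(BJ)/def2-SVP the ranking comes out the same in 379, opposite in none, too close to call in 17; the pairs counted for the class include this pair.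

If a further pair from the class is to be judged, no correction is applied: the difference at B3LYP/def2-SVP is taken over at B3LYP-D3(BJ)/def2-SVP, and eight times out of ten that misses by 1.5 kcal/mol or less; of the 396 ranked pairs the ranking survives in 379; for a single reaction energy the median shift is 5.4 kcal/mol: at least twice a difference's 0.9 kcal/mol; what is measured is the change of level, not the error of either level.

For this pair the rule is off by 0.7 kcal/mol, a miss within the 1.5 kcal/mol that covers eight pairs in ten; at B3LYP/def2-SVP as at B3LYP-D3(BJ)/def2-SVP, the lower reaction energy belongs to the isopropyl member.

How often such an estimate holds was counted on some computed cases of the class; for further cases it may hold less often.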